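Look at the drawn structures in `O=C1N[C@@H](C[c:7]2c3ccccc3[nH][cH:5]2)CN1Cc1cc(C(F)(F)F)cc(C(F)(F)F)c1.[CH3:1]>>O=C1N[C@@H](C[C:7]2c3ccccc3N[C@H:5]2[CH3:1])CN1Cc1cc(C(F)(F)F)cc(C(F)(F)F)c1`. The reacting carbon C5 of the substrate carries one hydrogen and is bonded to the ring nitrogen, which bears a hydrogen of its own. Its ring neighbour C7 carries no hydrogen; it is bonded to a carbon of the fused benzene ring and bears the methylene group that ties the ring to the side chain. That side chain is a cyclic urea with a benzyl group on one nitrogen, and the benzyl group carries two trifluoromethyl groups. The other reacting atom is C1, the carbon of the methyl radical.

The change drawn is an addition of a small carbon radical to a ring carbon of a five-membered aromatic ring.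

Which bonds change? C5-C1 forms. C7-C5 becomes a single bond. In the product C5 carries the methyl group beside its hydrogen, and C7 bears the unpaired electron.

How far apart do C5 and C1 stand at the transition state, and how long is C7-C5 there? The optimised structure shows a C5-C1 separation of 2.24 Å at the saddle and C7-C5 at 1.39 Å at the transition state. The same ring bond on the two sides of the step comes out as C7-C5 at 1.36 Å at the reactant end of the path and C7-C5 at 1.51 Å at the product end of the path.

Next come the energies, with the setting: gas-phase electronic energy, with barriers counted from the separate molecules. A neural network potential named OrbMol v2 produced both energies and geometries.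

How high is the climb? The calculation yields a barrier of 6.6 kcal/mol. The path was traced from a single initial conformer.

Where does the step finish? It closes with a reaction energy that comes to -26.7 kcal/mol between the separated, relaxed molecules of both sides. The potential stands in for ωB97M-V in def2-TZVPD. To match DFT on like steps, the energy of the separated reactants was raised by four tenths of a kcal/mol.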